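What has to happen to the bonds in `N[C:1](=O)[O:8]O.C[C:2](C)=[CH2:7]>>C[C:2](C)([C:1](N)=O)[CH2:7][O:8]O`, and how does the barrier of this step come out in the calculation?

The bonds to make are C2-C1 and C7-O8, the bond to break is C1-O8, and C2-C7 drops to a single bond. The class of this step gathers steps that start from two molecules, drawn from a public data set and recomputed alike, in each of which, as here, a carbon-carbon bond forms, a carbon-oxygen bond forms, a carbon-oxygen bond breaks and a carbon-carbon double bond becomes a single bond. Of a structure only the changing bonds, and which of them have an atom in common, decide on membership; 10 non-hydrogen atoms is the largest member's size.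

Take the two molecules in turn. The peroxy partner, `N[C:1](=O)[O:8]O`, is built round the carbonyl carbon C1, which carries an amino group, a doubly bonded oxygen and O8. O8 is the inner oxygen of a hydroperoxy group: it is bonded to C1 on one side and, on the other, to a further oxygen that carries the hydrogen. The other partner, `C[C:2](C)=[CH2:7]`, is isobutene. Its C2 carries two methyl groups, and its C7 is a methylene end. Each of the two new bonds joins an atom of one partner to an atom of the other: C1 bonds to C2, and O8 bonds to C7. At the saddle point the reacting atoms C1, C2, C7 and O8 form a ring of four atoms. In the product, `C[C:2](C)([C:1](N)=O)[CH2:7][O:8]O`, C2 is a quaternary carbon bearing the two methyl groups, C7 and the amide carbon C1, and the methylene carbon C7 now bears the hydroperoxy group through O8.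

The geometries come from B3LYP-D3(BJ)/def2-SVP; the barriers, electronic energies in the gas phase, count from the separated molecules. -7.2 kcal/mol: by so much this step's barrier moves from B3LYP/def2-SVP, 60.7 kcal/mol, to B3LYP-D3(BJ)/def2-SVP, 53.5 kcal/mol. The 179 steps of its class computed alike show -6.4 kcal/mol in the median for that change, eight of ten between -8.1 kcal/mol and -5.2 kcal/mol: this step lies inside that span. For a next step of this class computed alike, add the class's median to its barrier at B3LYP/def2-SVP and allow 1.7 kcal/mol either way for the barrier at B3LYP-D3(BJ)/def2-SVP: the sum lay that near in eight of ten or more of the steps counted. Left as it stands, this step's 60.7 kcal/mol at B3LYP/def2-SVP lies 7.2 kcal/mol from its barrier at B3LYP-D3(BJ)/def2-SVP; the sum with the median, 54.3 kcal/mol, is 0.8 kcal/mol off, within the allowance. The 179 steps counted include this step.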